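`c1coc([CH2:7][OH:3])n1.C1CC1[CH:8]=[O:9]>>c1coc([CH:7]=[O:3])n1.C1CC1[CH2:8][OH:9]`

`C1COC([CH2:7][OH:3])O1.C1CC1[CH:8]=[O:9]>>C1COC([CH:7]=[O:3])O1.C1CC1[CH2:8][OH:9]`

Read from left to right, both reactions drawn here are of one class: each is an uncatalysed transfer of two hydrogens from an alcohol to a carbonyl group.

The two members differ at one position: the group on C7. In the oxazol-2-yl member, C7 carries an oxazole ring, a ring of five atoms holding one oxygen and one nitrogen, joined through the ring carbon that stands between these two heteroatoms. In the 1,3-dioxolan-2-yl member, C7 carries a saturated ring of five atoms, holding two oxygens and three carbons, joined through the carbon that stands between the two oxygens. In both members, then, the changed group is bonded directly to a reacting atom. Each alcohol is a primary alcohol: C7 bears H7 and O3, and O3 bears H3. The partner in both reactions is the same aldehyde, cyclopropanecarbaldehyde, whose carbonyl carbon C8 stands on a cyclopropyl ring and is double-bonded to O9. H7-C7 breaks and H7-C8 forms; O3-H3 breaks and H3-O9 forms. C7-O3 rises to a double bond, and C8-O9 drops to a single bond. Each alcohol becomes the aldehyde bearing the same ring on C7, and cyclopropanecarbaldehyde becomes cyclopropylmethanol.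

Each structure is the one optimised in the gas phase, with the solvent model added by a single-point calculation; the kind of energy and the level stay the same throughout: electronic energy, at B3LYP-D3(BJ)/def2-SVP; both members' barriers are counted from the separated molecules; no lower barrier is named where the two lie within 1.0 kcal/mol.

The barriers in the gas phase are 23.2 kcal/mol for the oxazol-2-yl member and 23.1 kcal/mol for the 1,3-dioxolan-2-yl member: 0.1 kcal/mol apart, and so too close to call.

For the oxazol-2-yl member the barrier in a conductor-like polarizable continuum model of acetonitrile is 23.4 kcal/mol, for the 1,3-dioxolan-2-yl member it is 24.6 kcal/mol: the oxazol-2-yl member has the lower barrier, by 1.2 kcal/mol.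

The barriers move by +0.2 kcal/mol for the oxazol-2-yl member and by +1.5 kcal/mol for the 1,3-dioxolan-2-yl member between the gas phase and the conductor-like model of acetonitrile; with its sign, as the 1,3-dioxolan-2-yl member's barrier less the oxazol-2-yl member's, the gap reads -0.1 kcal/mol and then +1.2 kcal/mol: a move of 1.3 kcal/mol.

Across 250 counted pairs of 226 reactions in this class, 2.4 kcal/mol is the median size of a barrier's move and 0.4 kcal/mol that of a gap's; eight of ten gaps move by 0.9 kcal/mol or less; of the 136 pairs whose gap is called in the gas phase, the order in the conductor-like model of acetonitrile is the same in 111, the reverse in none and too close to call in 25; this pair is one of those counted.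

Where a further pair of the class comes in, carry the gap over from the gas phase to the conductor-like model of acetonitrile unchanged and allow 0.9 kcal/mol, which covers eight cases of ten; a barrier by itself moves by 2.4 kcal/mol in the median, at least twice as far as a gap (0.4 kcal/mol); these numbers leave aside how near the continuum model comes to the truth.

With 1.3 kcal/mol, the move of this pair's gap lies beyond the allowance of 0.9 kcal/mol; and an order that cannot be called in the gas phase is called in the conductor-like model of acetonitrile: the lower barrier is the oxazol-2-yl member's.

How often such an estimate holds was counted on some computed cases of the class; for further cases it may hold less often.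

Outside that comparison, on the same geometries, the more reliable ωB97M-V/def2-TZVP gives gas-phase barriers of 32.5 kcal/mol for the oxazol-2-yl member and 31.8 kcal/mol for the 1,3-dioxolan-2-yl member.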